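The forecaster thought at once of a carbene slipping into a carbon-hydrogen bond. The whole step is `[H]/[C-:5]=[N+:8](\N)C(=C)C.C=[CH2:3]>>C=C(C)[N:8](N)[CH2:5][CH:3]=C`, and partner A is `[H]/[C-:5]=[N+:8](\N)C(=C)C`, which bears C5 and N8, and partner B is `C=[CH2:3]`, which bears H3 and C3. As drawn, C5 carries one hydrogen and is joined to N8, and N8 in turn carries an amino group and an isopropenyl group. In the product C5 is a saturated carbon placed between H3 and C3. Two new bonds are needed, C5-H3 forms and C5-C3 forms, while C3-H3 breaks. The three reacting atoms make up a three-membered ring at the transition state.

The forecaster reasoned that the lone pair on N8 would feed the empty orbital at C5. It reasoned that this should leave the carbene stabilised and nucleophilic. The forecaster judged the vinylic bond from C3 to H3 to be short, strong and poorly polarised. It expected the filled orbital on C5 to reach for H3, so that the event should look like a proton passing from C3 to C5. The forecaster pictured the new carbon-carbon contact as still long at the saddle point, with the old bond to hydrogen expected to be stretched by a clear margin. The forecaster argued that disturbing the conjugation of the carbene would cost energy, and it thought the vinylic bond a poor partner. The climb was therefore expected to lie above that of an unstabilised carbene. The forecaster concluded that one new bond largely made and the other hardly started should put the geometry in the middle of the path.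

Now to what the calculation gives for the geometry. The saddle point shows lengths of 1.22 Å for C5-H3 and 2.22 Å for C5-C3 and 1.40 Å for C3-H3 at the transition state. For reference, the calculation gives a C3-H3 distance of 1.09 Å at the reactant end of the path, and on the other side a C5-C3 distance of 1.51 Å at the product end of the path. A word on definitions is needed here: the bond orders are of Wiberg's kind, in the IAO basis and the charges are IAO charges, at B3LYP-D3(BJ)/def2-SVP. The calculation then gives a bond order of 0.60 for C5-H3 at the transition state, a bond order of 0.50 for C5-C3 and a bond order of 0.33 for C3-H3. By this measure, C5-C3 is further along than the hardly started bond that the forecaster pictured. In terms of progress, the three forming and breaking bonds have made 59% of their change in bond order on average. As for the shape of the route, the path has a single stage.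

Next comes the question of how high the climb is. For the energies, the level is ωB97M-V/def2-TZVP//B3LYP-D3(BJ)/def2-SVP in the gas phase and the energies are given in electronic energy, unless something else is named; a barrier is counted from the complex of the two partners. The calculation gives a barrier of 29.1 kcal/mol in electronic energy above the complex of the two partners at ωB97M-V/def2-TZVP//B3LYP-D3(BJ)/def2-SVP in the gas phase. For the whole step it gives a reaction energy of -54.1 kcal/mol in electronic energy between the minima at the two ends of the path at ωB97M-V/def2-TZVP//B3LYP-D3(BJ)/def2-SVP in the gas phase. Where the cost sits can be asked of the two partners separately. According to the calculation, the 4.4 kcal/mol of electronic energy to distort partner A, the 24.0 kcal/mol of electronic energy to distort partner B and the electronic interaction energy of -11.0 kcal/mol between them add up to the barrier of 17.4 kcal/mol in electronic energy above the separated molecules at B3LYP-D3(BJ)/def2-SVP in the gas phase.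

That leaves the four items of the forecast, taken one at a time. On the carbon-carbon distance: the blind forecast of 2.30 Å for C5-C3 at the transition state came out 0.08 Å too long, which counts as a hit. On the breaking bond to hydrogen: the forecast of 1.35 Å for C3-H3 came out 0.05 Å too short, which counts as a hit. On the position along the path: the blind forecast that the transition state would be central holds: this is a central transition state. On the height of the climb: the blind forecast of 38.0 kcal/mol for the barrier in electronic energy above the complex of the two partners at ωB97M-V/def2-TZVP//B3LYP-D3(BJ)/def2-SVP in the gas phase came out 8.9 kcal/mol too high.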